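Let us start with what is on the board: the ketene `O=[C:6]=[C:5](Cl)Cl` and the alkyne `C[C:7]#[C:9]CC#N`, the same two molecules at the head of both paths we want to compare. We read off the atoms slowly and keep the labels up for the rest of this talk. The ketene brings C5, the carbon with the two chlorines, and C6, the carbonyl carbon. The alkyne brings C7, which carries the methyl group, and C9, which carries the cyanomethyl group.

Two bonds form on each path, and the fork lies in which carbon goes with which. On the heavier-group carbon to carbonyl carbon path we draw `O=[C:6]=[C:5](Cl)Cl.C[C:7]#[C:9]CC#N>>C[C:7]1=[C:9](CC#N)[C:6](=O)[C:5]1(Cl)Cl`: C6-C9 forms and C5-C7 forms. On the lighter-group carbon to carbonyl carbon path we draw `O=[C:6]=[C:5](Cl)Cl.C[C:7]#[C:9]CC#N>>C[C:7]1=[C:9](CC#N)[C:5](Cl)(Cl)[C:6]1=O`: C6-C7 forms and C5-C9 forms.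

Each product holds a four-membered ring. Walking round the ring in `C[C:7]1=[C:9](CC#N)[C:6](=O)[C:5]1(Cl)Cl` we pass C7, C9, C6, C5, and return to C7. In `C[C:7]1=[C:9](CC#N)[C:5](Cl)(Cl)[C:6]1=O` we pass C7, C9, C5, C6, and return to C7. So the carbonyl carbon ends up bonded to C9 in one drawing and to C7 in the other. On both paths C5-C6 drops to a single bond, and C7-C9, drawn triple on the left, is drawn double on the right. The two chlorines stay on C5, and the cyano group stays one methylene away from C9.

That leaves us with open questions. How far have the new bonds come at each transition state? Which bond of each pair has come further? What charge stands on C7 and C9? How high is each barrier?

We leave the energies aside for now and go to the saddle points, one at a time. For our talk of bonds and charges, by bond order is meant the Wiberg bond order in the IAO basis, by charge the IAO charge, at B3LYP-D3(BJ)/def2-SVP.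

We take the pairing of C6-C9 with C5-C7 and follow it up its path. In the calculation, the two forming bonds have made 26% of their change in bond order on average at the transition state of the heavier-group carbon to carbonyl carbon path. Within that pair, C6-C9 is further along than C5-C7 at the transition state of the heavier-group carbon to carbonyl carbon path. The computed structure has a synchronicity of 0.32 at the transition state of the heavier-group carbon to carbonyl carbon path. The two alkyne carbons carry -0.02 e on C9 at the transition state of the heavier-group carbon to carbonyl carbon path and 0.12 e on C7.

Now we turn to the other pairing, C6-C7 with C5-C9, and ask the same questions in the same sequence. Here the two forming bonds have made 35% of their change in bond order on average at the transition state of the lighter-group carbon to carbonyl carbon path. Within this pair, C6-C7 is further along than C5-C9 at the transition state of the lighter-group carbon to carbonyl carbon path. The optimised structure has a synchronicity of 0.40 at the transition state of the lighter-group carbon to carbonyl carbon path. The two alkyne carbons carry 0.02 e on C7 at the transition state of the lighter-group carbon to carbonyl carbon path and 0.08 e on C9.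

With both saddle points on the board, we come to the heights. Both paths leave from the same pair of molecules. For the energies, the level is ωB97M-V/def2-TZVP//B3LYP-D3(BJ)/def2-SVP in the gas phase, the energies are given in electronic energy and a barrier is counted from the separated molecules, unless something else is named. Setting the two paths side by side in the calculation, from the lighter-group carbon to carbonyl carbon path to the heavier-group carbon to carbonyl carbon path the barrier in electronic energy above the separated molecules at ωB97M-V/def2-TZVP//B3LYP-D3(BJ)/def2-SVP in the gas phase goes down by 4.6 kcal/mol, from 18.0 kcal/mol to 13.4 kcal/mol. The heavier-group carbon to carbonyl carbon path is favoured over the lighter-group carbon to carbonyl carbon path, of the paths computed.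

What sets the two transition states apart? We begin with where they stand along their paths. The transition state is early in both paths. How do the forming bonds compare between the two? Computed side by side, the mean share of their change in bond order that the two forming bonds have made at the transition state of the lighter-group carbon to carbonyl carbon path, 35%, is larger than that at the transition state of the heavier-group carbon to carbonyl carbon path, 26%. And how evenly does each pair of bonds go? Here the synchronicity at the transition state of the lighter-group carbon to carbonyl carbon path, 0.40, is larger than that at the transition state of the heavier-group carbon to carbonyl carbon path, 0.32. Then the two ketene carbons, C5 and C6, remain to be asked about. At these saddle points, the two paths are about the same in the charge on C5 and the charge on C6, all at the transition state.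

Now we look across to the far side of the reaction, at the two ring products. For these, the reaction energy in electronic energy between the separate, relaxed molecules of the two sides at ωB97M-V/def2-TZVP//B3LYP-D3(BJ)/def2-SVP in the gas phase on the lighter-group carbon to carbonyl carbon path, -58.5 kcal/mol, and that on the heavier-group carbon to carbonyl carbon path, -59.3 kcal/mol, are about the same. We close with a second pair of barriers: the barrier in electronic energy above the separated molecules at B3LYP-D3(BJ)/def2-SVP in the gas phase on the heavier-group carbon to carbonyl carbon path, 7.4 kcal/mol, is lower than that on the lighter-group carbon to carbonyl carbon path, 10.8 kcal/mol.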